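Student: In this step, what is bonded to what on each side, and which bonds are gone on the right?

Tutor: Look at what sits on the reacting atoms in `CC[C@@:5]1(c2ccco2)[CH2:7][C:3](=O)[O:9]1>>CC[C:5](c1ccco1)=[CH2:7].O=[C:3]=[O:9]`. The step drawn here, read from left to right, is a loss of carbon dioxide from a beta-lactone ([2+2] cycloreversion to an alkene). On the left stands a single molecule, and its ring has four members: three carbons and one oxygen. C5 is the ring carbon that bears the ethyl group and the furan ring, and the furan is attached through the carbon next to its own oxygen. C5 is also bonded to O9 and to C7, and the drawing fixes its configuration. C7 is a methylene group, the link between C5 and C3. C3 is the carbonyl carbon of the lactone: it holds the exocyclic oxygen and O9, the ring oxygen. On the right stand two separate molecules. One is the alkene, with C7 as its methylene end. The other is carbon dioxide, made up of C3, O9 and the exocyclic oxygen. C7-C3 breaks, and C5-O9 breaks. C5-C7 rises to a double bond, and O9-C3 rises to a double bond. The atoms of each of these double bonds are already joined by a single bond on the left.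

By reaction energy is meant the difference between the separate, relaxed molecules of the two sides; both levels are run on one set of geometries, from B3LYP-D3(BJ)/def2-SVP; the comparison is of electronic energies in the gas phase. This step's reaction energy is -11.1 kcal/mol at B3LYP-D3(BJ)/def2-SVP and -16.6 kcal/mol at B3LYP-D3(BJ)/def2-TZVP, a shift of -5.5 kcal/mol. Within the class, over 172 counted steps, the shift has a median of -6.0 kcal/mol, eight of ten from -6.7 kcal/mol to -5.1 kcal/mol; this step, one of those counted, lies inside that span. For a further step of this class, the class's rule gives its reaction energy at B3LYP-D3(BJ)/def2-TZVP as the one at B3LYP-D3(BJ)/def2-SVP less 6.0 kcal/mol, usually to within 0.9 kcal/mol (how far the span above reaches from its median); it is the shift's spread that the margin measures: how near either level comes to the true value is another matter. For this step the rule yields -11.1 kcal/mol less 6.0 kcal/mol, that is -17.1 kcal/mol; at B3LYP-D3(BJ)/def2-TZVP the calculation gives -16.6 kcal/mol; the difference, 0.5 kcal/mol, is inside the margin.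

How often such an estimate holds was counted on some computed cases of the class; for further cases it may hold less often.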